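The bonds to be made and broken in `[H]/[N:9]=[CH:5]/C.[H]/N=[C:3](\C)[NH2:4]>>[H]/N=[C:3](\C)[NH:9][C@H:5](C)[NH2:4]` are these: N4-C5 and C3-N9 form, C3-N4 breaks, and C5-N9 drops to a single bond. The steps of its class are taken from two public data sets and computed anew: those in which the same pattern of bonds between the same elements forms, breaks and changes in order. One reactant is ethanimine, a neutral open-chain imine. Its N9 carries one hydrogen and is joined by a double bond to C5, and C5 carries one hydrogen and a methyl group. The other reactant is acetamidine, also neutral and open-chain. Its carbon C3 bears three groups: a methyl group, an imino nitrogen with one hydrogen, joined to C3 by a double bond, and the amino nitrogen N4 with two hydrogens. The reacting atoms are therefore two from each molecule: C5 and N9 from ethanimine, C3 and N4 from acetamidine. The imino group and the methyl group on C3 and the methyl group on C5 stand on both sides of the arrow as drawn, and none of their bonds is among those that change. N4 leaves C3 with both of its hydrogens and is taken up by C5, while N9 keeps its one hydrogen. No nitrogen-hydrogen bond forms or breaks in this step, and no hydrogen changes its place. At the saddle point the reacting atoms form a ring of four atoms, in the sequence C3, N4, C5, N9. In the open-chain product, C5 is a stereocentre bearing an amino group, a hydrogen, a methyl group and N9, and N9 now links C5 to C3. Counted from the separated molecules: electronic energies, gas phase, geometries from B3LYP-D3(BJ)/def2-SVP throughout. This step's barrier is 56.2 kcal/mol at B3LYP/def2-SVP and 50.4 kcal/mol at B3LYP-D3(BJ)/def2-SVP: it moves by -5.8 kcal/mol. Of its class 106 steps are computed alike: for them that move has a median of -6.7 kcal/mol, and eight of ten lie between -8.1 kcal/mol and -5.1 kcal/mol: this step lies inside that span. The barrier at B3LYP/def2-SVP with the class's median added came within 1.6 kcal/mol of the barrier at B3LYP-D3(BJ)/def2-SVP in eight of ten or more of these steps: allow for as much on a next step of the class. For this step too the sum came within the allowance: 49.5 kcal/mol, 0.9 kcal/mol from its barrier at B3LYP-D3(BJ)/def2-SVP; taken as it is, the barrier at B3LYP/def2-SVP misses that at B3LYP-D3(BJ)/def2-SVP by 5.8 kcal/mol; this step is one of the 106 steps counted.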